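`C[C:6]1=[CH:2][CH:3]=[CH:5]C1.C[N:8]=[O:1]>>C[C@:6]12C[C@H:5]([CH:3]=[CH:2]1)[O:1][N:8]2C`

On the way to the transition state, is it the oxygen atom of the nitroso group whose charge changes toward negative by the largest amount?

A methyl-substituted cyclopentadiene meets nitrosomethane, and a bicyclic product with a nitrogen-oxygen link in its new ring results. C6-N8 forms and C5-O1 forms. As for the names of the two molecules, partner A is `C[C:6]1=[CH:2][CH:3]=[CH:5]C1`, which bears C2, C3, C5 and C6, and partner B is `C[N:8]=[O:1]`, which bears O1 and N8. In the calculation the reactant end of the path is one complex in which the two partners lie side by side.

In e, and in the order reactant end of the path, transition state, product end, the labelled atoms bear these IAO charges, at B3LYP-D3(BJ)/def2-SVP: C6 0.01, 0.09, 0.13; C2 -0.17, -0.14, -0.14; C3 -0.15, -0.11, -0.16; C5 -0.14, -0.10, 0.08; N8 0.09, 0.02, -0.11; O1 -0.24, -0.36, -0.34.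

O1 is the terminal oxygen of the nitroso group, doubly bonded to the nitrogen that holds a methyl group; the largest shift toward negative charge among the labelled atoms on the way to the transition state is O1's: 0.12 e.

Of the whole shift in charge on the labelled atoms about half lies before the transition state.

The Wiberg bond orders (IAO basis, at B3LYP-D3(BJ)/def2-SVP) of the bonds that change, again at the reactant end of the path, the transition state and the product end: C6-N8 0.01, 0.56, 0.94; C5-O1 0.00, 0.30, 0.92; C2-C3 1.13, 1.50, 1.91; C6-C2 1.75, 1.25, 0.98; C3-C5 1.81, 1.39, 0.99; N8-O1 1.91, 1.42, 0.94.

C6 is the ring carbon with the methyl group, and N8 is the nitroso nitrogen that it meets; C5 is the unsubstituted diene end next to the ring methylene, and it meets O1. For these two new bonds at the transition state C6-N8, which forms, has gone through 59% of its change in bond order, the most among the bonds that form or break, and C5-O1, which forms, through 33%, the least.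

The reacting atoms form a ring of six atoms at the exo transition state, and both partners must change shape to close it: to reach its shape at the transition state partner A needs 24.5 kcal/mol of electronic energy and partner B 4.2 kcal/mol at B3LYP-D3(BJ)/def2-SVP in the gas phase: the larger part of the distortion is partner A's. Against that cost the calculation sets an electronic interaction energy of -15.6 kcal/mol between the two distorted partners at the transition state at B3LYP-D3(BJ)/def2-SVP in the gas phase.

O1 keeps its bond to N8 in the product, drawn there as a single bond, and holds the new bond to C5 as well. Added up over the changing bonds that end at one atom, the Wiberg orders at the reactant end of the path, at the transition state and at the product end come to: O1 (C5-O1 and N8-O1): 1.91, 1.72, 1.86, lowest at the transition state.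

For the closing of C6-N8 and C5-O1 in the same step the computed path has a barrier of 21.6 kcal/mol in electronic energy above the separated molecules at ωB97M-V/def2-TZVP//B3LYP-D3(BJ)/def2-SVP in the gas phase.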